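`COC/[C:7](=[CH:1]/[O:6][C:5](C)=O)[C:9](C)=[O:4]>>COC/[C:7]([CH:1]=[O:6])=[C:9](\C)[O:4][C:5](C)=O`

`CC(C)C/[C:7](=[CH:1]/[O:6][C:5](C)=O)[C:9](C)=[O:4]>>CC(C)C/[C:7]([CH:1]=[O:6])=[C:9](\C)[O:4][C:5](C)=O`

As drawn, from left to right, either reaction is a 1,5-shift of an acyl group between the two oxygens of an enol ester of a 1,3-dicarbonyl compound.

In the methoxymethyl member and the isobutyl member alike, the reacting frame is the same: C7 stands in a double bond to C1, C1 carries the ester oxygen O6, O6 carries the acetyl carbon C5, and C7 also carries a methyl ketone whose carbon is C9 and whose oxygen is O4. Each reactant is an enol ester with that ketone on the alkene carbon C7. O4-C5 forms and O6-C5 breaks, and C5 keeps its methyl group and its own carbonyl oxygen. Along the chain between the two oxygens, C1-O6 rises to a double bond, C7-C1 drops to a single bond, C9-C7 rises to a double bond, and O4-C9 drops to a single bond. The one group that differs is the group on C7: methoxymethyl in the methoxymethyl member, isobutyl in the isobutyl member. C7 is part of neither O4-C5 nor O6-C5; it stands next to C1 and C9, the carbons that carry the two oxygens, and the bond from C7 to the group stays intact. Each product is an aldehyde at C1 with an enol ester at C9, the group still on C7.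

A barrier means, for both members, the height above the reactant at its lowest located minimum; which barrier is the lower is said only for gaps over 1.0 kcal/mol; both levels use one set of geometries, optimised at B3LYP-D3(BJ)/def2-SVP; the numbers compared are electronic energies in the gas phase.

At B3LYP-D3(BJ)/def2-SVP the calculation gives 16.0 kcal/mol for the methoxymethyl member and 16.6 kcal/mol for the isobutyl member; with 0.6 kcal/mol between the two, the barriers are too close to call.

The methoxymethyl member's barrier stands at 16.3 kcal/mol and the isobutyl member's at 17.4 kcal/mol at B3LYP-D3(BJ)/def2-TZVP: the two lie 1.1 kcal/mol apart, and the methoxymethyl member has the lower barrier.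

The barriers move by +0.3 kcal/mol for the methoxymethyl member and by +0.8 kcal/mol for the isobutyl member between B3LYP-D3(BJ)/def2-SVP and B3LYP-D3(BJ)/def2-TZVP; the gap between the two, counted as the isobutyl member's barrier less the methoxymethyl member's, changes from +0.6 kcal/mol to +1.1 kcal/mol, by 0.5 kcal/mol.

Across 311 counted pairs of 235 reactions in this class, a barrier's move has a median size of 0.3 kcal/mol, a gap's move one of 0.3 kcal/mol, and eight of ten gaps move by no more than 0.7 kcal/mol; the order that is called at B3LYP-D3(BJ)/def2-SVP, in 175 pairs, stands at B3LYP-D3(BJ)/def2-TZVP in 144, is turned round in none and is too close to call in 31; this pair is among those counted.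

If a further pair of this class is in question, the gap at B3LYP-D3(BJ)/def2-SVP stands for the gap at B3LYP-D3(BJ)/def2-TZVP, give or take 0.7 kcal/mol in eight cases of ten; a barrier's own median move, 0.3 kcal/mol, does not exceed a gap's 0.3 kcal/mol; the 0.7 kcal/mol comes from the spread of the gaps' moves and says nothing of the error of either level.

With 0.5 kcal/mol, the move of this pair's gap lies within the allowance of 0.7 kcal/mol; at B3LYP-D3(BJ)/def2-SVP the two are too close to call; at B3LYP-D3(BJ)/def2-TZVP the methoxymethyl member has the lower barrier.

How often such an estimate holds was counted on some computed cases of the class; for further cases it may hold less often.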